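In `C[C:1](O)([NH:4]O)[CH2:6][OH:7]>>C[C:1](O)([OH:7])[CH2:6][NH:4]O`, C6-N4 and C1-O7 have to form, and C6-O7 and C1-N4 have to break. The steps classed with this one are steps that start from one molecule, taken from two public data sets and computed anew; they share one pattern of bonds with it: a carbon-nitrogen bond forms, a carbon-oxygen bond forms, a carbon-nitrogen bond breaks and a carbon-oxygen bond breaks. The sorting looks at the changing bonds and at which of them share an atom, at nothing beyond in the molecule; the members hold up to 9 non-hydrogen atoms. The reactant is one open-chain molecule of seven non-hydrogen atoms: three carbons, one nitrogen and three oxygens. C1 bears four non-hydrogen neighbours, namely a methyl group, a hydroxyl group, the nitrogen N4 and the methylene carbon C6. N4 carries one hydrogen and a hydroxyl group of its own. C6 carries two hydrogens and O7, which is the oxygen of a further hydroxyl group. The four changing bonds share their atoms in a closed sequence, with each of C1, N4, C6 and O7 standing in two of them. At the saddle point these reacting atoms form a ring of four atoms. What is new in the product is the pair of bonds from C1 to O7 and from C6 to N4: C1 now bears two hydroxyl groups and no nitrogen, and the methylene carbon C6 bears N4, with its hydrogen and its hydroxyl group. B3LYP-D3(BJ)/def2-SVP, gas phase, for energies, geometries and harmonic frequencies alike; in this class one molecule passes through the saddle point, and both barriers count from the minimum at the reactant end of the path. The zero-point energy is the vibrational energy left at absolute zero; the saddle point's share less the starting point's is added to the electronic barrier. The electronic barrier of this step, 87.1 kcal/mol, becomes 82.7 kcal/mol with zero-point energy: the correction amounts to -4.4 kcal/mol. 104 steps of the class are counted: their median correction is -4.0 kcal/mol, and four of five run from -4.6 kcal/mol to -2.8 kcal/mol; this step's correction lies inside that range. With only the electronic barrier of a further step in hand: take off 4.0 kcal/mol, keep 1.2 kcal/mol as margin; at least four of five counted steps lay inside. For this step the median correction gives 83.1 kcal/mol, the computed barrier 82.7 kcal/mol: a gap of 0.4 kcal/mol, inside the margin.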